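`COC(=O)CC[C:7](=[O:9])[CH2:2][SiH3:6]>>COC(=O)CC[C:7]([O:9][SiH3:6])=[CH2:2]`

`O=C(C[C:7](=[O:9])[CH2:2][SiH3:6])C(F)(F)F>>O=C(C[C:7]([O:9][SiH3:6])=[CH2:2])C(F)(F)F`

The pair shown is made of two reactions of a single class: from left to right as drawn, a 1,3-shift of a silyl group from carbon to oxygen each time.

In the (methoxycarbonyl)methyl member and the trifluoroacetyl member alike, the reacting unit is a ketone whose carbonyl carbon C7 carries the methylene carbon C2, and C2 carries the silyl group through Si6. That silylmethyl ketone stands on the left-hand side of each reaction. On the right-hand side stands a silyl enol ether, with a terminal methylene at C2 and the silyl group on O9. The right-hand side has the Si6-O9 bond, which the left-hand side lacks, and the Si6-C2 bond is lost. C2-C7 rises to a double bond and C7-O9 drops to a single bond. C7 also carries a chain that begins with a methylene carbon, and the two members differ at that methylene. In the (methoxycarbonyl)methyl member it bears the (methoxycarbonyl)methyl group, a further methylene that ends in a methyl ester. In the trifluoroacetyl member it bears the trifluoroacetyl group, a carbonyl carbon with a trifluoromethyl group on it. The changed group sits one carbon away from C7, further off from the atoms whose bonds change, and it stands in that place on both sides of each reaction.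

The reaction energies compared are electronic ones, from the single level B3LYP-D3(BJ)/def2-SVP; both reaction energies are defined alike: the difference between the reactant and the product, each at its lowest located minimum, with the left-hand side subtracted; in the solvent model no structure is relaxed again: reactants and products stand as optimised in the gas phase; lower means further towards the negative; at 1.0 kcal/mol or less apart, two reaction energies are too close to call. The (methoxycarbonyl)methyl member's reaction energy in the gas phase amounts to -3.9 kcal/mol, the trifluoroacetyl member's to -6.0 kcal/mol; the difference comes to 2.1 kcal/mol, and the lower value belongs to the trifluoroacetyl member. The reaction energies in a conductor-like polarizable continuum model of toluene are -2.8 kcal/mol (the (methoxycarbonyl)methyl member) and -4.5 kcal/mol (the trifluoroacetyl member); the trifluoroacetyl member's reaction energy is the lower of the two, by 1.7 kcal/mol. The difference, the trifluoroacetyl member's reaction energy less the (methoxycarbonyl)methyl member's, is what a formal exchange would cost or give: the trifluoroacetyl member's reaction forwards together with the (methoxycarbonyl)methyl member's backwards. From the gas phase to the conductor-like model of toluene, +1.1 kcal/mol is the shift of the (methoxycarbonyl)methyl member's reaction energy and +1.5 kcal/mol that of the trifluoroacetyl member's; that takes the difference from -2.1 kcal/mol to -1.7 kcal/mol: a change of 0.4 kcal/mol. From 185 reactions of this class 196 pairs were formed and counted: 0.2 kcal/mol is the median size of a difference's change, 1.0 kcal/mol that of a reaction energy's shift; in eight pairs out of ten the change is 0.4 kcal/mol or less; 145 pairs can be ranked in the gas phase, and in the conductor-like model of toluene the ranking is unchanged in 143, reversed in none and lost, as too close, in 2; this pair is part of that count. On a further pair from this class, the difference in the gas phase serves as the estimate in the conductor-like model of toluene, to within 0.4 kcal/mol eight times out of ten; the ranking is kept in 143 of 145 ranked pairs; single reaction energies are shifted at least twice as much, 1.0 kcal/mol against 0.2 kcal/mol in the median; the counts compare one setting with the other and give no verdict on the continuum model. In this pair the difference changes by 0.4 kcal/mol, within the rule's 0.4 kcal/mol; in the gas phase as in the conductor-like model of toluene, the lower reaction energy belongs to the trifluoroacetyl member.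

How often such an estimate holds was counted on some computed cases of the class; for further cases it may hold less often.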